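Start with the groups on and next to the reacting atoms, as drawn: `C/[CH:5]=[C:4](/C)N.C[NH:9][CH:8]=O>>C[CH:5]([CH:8]=O)[C:4](C)(N)[NH:9]C`. A carbon-carbon bond forms, a carbon-nitrogen bond forms, a carbon-nitrogen bond breaks and a carbon-carbon double bond becomes a single bond: this pattern the step shares with the other members of its class, steps that start from two molecules, all from a public data set, all recomputed alike. Membership goes by the changing bonds and by which of them share an atom, not by what else the molecules bear; the largest member has 10 non-hydrogen atoms.

One molecule, `C/[CH:5]=[C:4](/C)N`, is an enamine: C4 carries a methyl group and a primary amino group, and C5, its partner across the double bond, carries a methyl group and one hydrogen. The other, `C[NH:9][CH:8]=O`, is a formamide with a methyl group on nitrogen: N9 carries that methyl group and one hydrogen, and C8 carries the carbonyl oxygen and one hydrogen. N9-C8 is the amide bond, and it breaks. That parts the amide into a formyl unit, C8 with its oxygen and hydrogen, and a methylamino unit, N9 with its methyl group and hydrogen. The formyl unit attaches to C5 through the new bond C8-C5, the methylamino unit attaches to C4 through the new bond N9-C4, and C4-C5 drops to a single bond. At the saddle point the reacting atoms C4, C5, C8 and N9 form a ring of four atoms. In the product, `C[NH:9][C:4](C)(N)[CH:5](C)[CH:8]=O`, C4 is a saturated carbon bearing two nitrogens, the amino group and the methylamino group, and C5 bears the formyl group.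

Barriers from the separated molecules, in electronic energy, in the gas phase, on geometries optimised at B3LYP-D3(BJ)/def2-SVP. The barrier of this step: 41.2 kcal/mol at M06-2X/def2-TZVP; 39.3 kcal/mol at ωB97M-V/def2-TZVP; the move, -1.9 kcal/mol. In its class, 217 steps computed alike, the same change comes to -0.9 kcal/mol in the median and to between -2.0 kcal/mol and +0.2 kcal/mol in eight of ten: this step lies inside that span. The allowance, 1.1 kcal/mol, is larger than the class's median move, -0.9 kcal/mol: on a next step of this class computed alike expect the barrier at ωB97M-V/def2-TZVP within 1.1 kcal/mol of the barrier at M06-2X/def2-TZVP with the median added, as in eight of ten or more of these steps; on a single step the median may bring the sum nearer or take it further off. Left as it stands, this step's 41.2 kcal/mol at M06-2X/def2-TZVP lies 1.9 kcal/mol from its barrier at ωB97M-V/def2-TZVP; with the median added the sum reads 40.3 kcal/mol and misses by 1.0 kcal/mol: within the allowance. This step belongs to the 217 steps counted.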